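I start with the drawing: `C/[N:5]=[N+:4](\C)[N-:9]C.C1C[CH:7]=[CH:2]O1>>C[N:5]1[N:4](C)[N:9](C)[C@H:2]2OCC[C@@H:7]12`. Each of the three nitrogens, N5, N4 and N9, carries a methyl group. N4 bears the formal plus charge and N9 the formal minus charge, while N5 is double-bonded to N4. In the other molecule, C2 carries the ring oxygen and C7 sits next to a ring methylene. That molecule is a five-membered ring with its double bond between C7 and C2. Two bonds form: N5-C7 and N9-C2. A new five-membered ring closes, fused to the old one.

The step drawn here, read from left to right, is a 1,3-dipolar cycloaddition of an azimine to an alkene.

What would one expect from these structures alone? The forecaster reasoned that both partners were electron-rich. The forecaster pictured the dipole as a reactive, high-energy species with a weak nitrogen-nitrogen pi bond. The forecaster concluded that the barrier would stay short of high. For the overall energy, the forecaster reasoned that trading two pi bonds for two new carbon-nitrogen sigma bonds would release energy. It argued that three adjacent nitrogens with their lone pairs in a small ring would erode part of that gain.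

Time for an energy. Energies are given in electronic energy at ωB97M-V/def2-TZVP//B3LYP-D3(BJ)/def2-SVP in the gas phase and a barrier is counted from the separated molecules, unless something else is named. I begin with the bare saddle point, and the calculation places it at a 23.9 kcal/mol barrier at ωB97M-V/def2-TZVP//B3LYP-D3(BJ)/def2-SVP in the gas phase, in electronic energy, above the separated molecules. Concerning the climb itself, the blind forecast of 17.0 kcal/mol for the barrier in electronic energy above the separated molecules at ωB97M-V/def2-TZVP//B3LYP-D3(BJ)/def2-SVP in the gas phase lies 6.9 kcal/mol under the calculated value.

One saddle point, several honest numbers, so I go through the kinds of energy in turn. With the vibrations' ground level included I get a 24.8 kcal/mol barrier at ωB97M-V/def2-TZVP//B3LYP-D3(BJ)/def2-SVP in the gas phase, in electronic energy with zero-point energy, above the separated molecules. Enthalpy is next, and I write down a 24.2 kcal/mol barrier at ωB97M-V/def2-TZVP//B3LYP-D3(BJ)/def2-SVP in the gas phase, in enthalpy, above the separated molecules. Free energy brings a 38.2 kcal/mol barrier at ωB97M-V/def2-TZVP//B3LYP-D3(BJ)/def2-SVP in the gas phase, in free energy (harmonic, 1 atm), above the separated molecules. Now the soft vibrations. In the treatment after Grimme, each vibration's entropy lies between that of a harmonic oscillator and that of a free rotor, the softer the vibration the closer to the rotor, while zero-point energy and enthalpy stay harmonic. That treatment gives a 38.4 kcal/mol barrier at ωB97M-V/def2-TZVP//B3LYP-D3(BJ)/def2-SVP in the gas phase, in free energy (low modes after Grimme, 1 atm), above the separated molecules. The standard state is the last thing I switch, and I end at a 36.5 kcal/mol barrier at ωB97M-V/def2-TZVP//B3LYP-D3(BJ)/def2-SVP in the gas phase, in free energy (low modes after Grimme, 1 M), above the separated molecules.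

Now I freeze the geometries and switch the method. Keeping the structures of the saddle point and of the minima on both sides as B3LYP-D3(BJ)/def2-SVP gave them, the barrier in electronic energy above the separated molecules in the gas phase is 18.4 kcal/mol at B3LYP-D3(BJ)/def2-SVP, 22.6 kcal/mol at B3LYP-D3(BJ)/def2-TZVP, 17.8 kcal/mol at PBE0-D3(BJ)/def2-SVP, 23.6 kcal/mol at ωB97X-D/6-311+G(d,p) and 23.9 kcal/mol at ωB97M-V/def2-TZVP. I take one shift on its own. From B3LYP-D3(BJ)/def2-SVP to B3LYP-D3(BJ)/def2-TZVP//B3LYP-D3(BJ)/def2-SVP the barrier, counted from the separated molecules, rises by 4.2 kcal/mol; both barriers are in electronic energy in the gas phase.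

I turn to solvent last. For acetonitrile, the barrier, counted from the separated molecules, moves by 0.3 kcal/mol on the way from the gas phase into the SMD (solvation model based on density) continuum model of acetonitrile, at B3LYP-D3(BJ)/def2-SVP, in electronic energy: the two values count as about the same. Toluene comes next, and the barrier, counted from the separated molecules, moves by 0.2 kcal/mol on the way from the gas phase into the SMD (solvation model based on density) continuum model of toluene, at B3LYP-D3(BJ)/def2-SVP, in electronic energy: the two values count as about the same.

Where does the step lead? The path ends at a -38.9 kcal/mol reaction energy at ωB97M-V/def2-TZVP//B3LYP-D3(BJ)/def2-SVP in the gas phase, in electronic energy, between the minima at the two ends of the path. The blind forecast of -30.0 kcal/mol for the reaction energy in electronic energy between the separate, relaxed molecules of the two sides at ωB97M-V/def2-TZVP//B3LYP-D3(BJ)/def2-SVP in the gas phase lies 8.2 kcal/mol over the calculated value.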